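`CC(=O)c1ccc([C:5]#[N+:1][N-:9][CH:2]=[CH2:3])cc1`

The bonds to make and break lie along the labelled atoms C5, N1, N9, C2 and C3 of this reaction: `CC(=O)c1ccc([C:5]#[N+:1][N-:9][CH:2]=[CH2:3])cc1>>CC(=O)c1ccc([C:5]2=[N:1][N:9]=[CH:2][CH2:3]2)cc1`. The step drawn here, read from left to right, is a 1,5-electrocyclisation of an N-vinyl nitrile imine.

Take the reactant atom by atom. In `[CH2:3]=[CH:2][N-:9][N+:1]#[C:5]c1ccc(C(C)=O)cc1` the chain runs from C5 through N1 and N9 to C2 and on to C3. C5 is triple-bonded to N1. N1 carries a formal plus charge and N9 a formal minus charge. N9 is singly bonded to C2, and C2 is double-bonded to C3, the methylene end of the vinyl group. The two ends of this chain, C5 and C3, have no bond between them in the reactant.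

One new bond forms in the step: C5-C3, and it closes the ring. No bond is lost outright, and the other four bonds on the list stay in place. C5-N1 drops from a triple to a double bond. N9-C2 rises to a double bond. C2-C3 drops to a single bond. N9-N1 is drawn as a single bond on both sides.

The product `CC(=O)c1ccc(C2=NN=CC2)cc1` carries no formal charges. Its new ring has five members, three carbons and two nitrogens, with the two nitrogens bonded to each other and two carbon-nitrogen double bonds in the ring.

Now the groups at the reacting atoms. C5 bears the one substituent among them, a benzene ring joined directly to C5 on both sides of the reaction. That benzene ring has an acetyl group at its para position. The acetyl group sits on no reacting atom, and neither it nor the benzene ring changes as drawn. N1 and N9 carry neither a substituent nor a hydrogen. C2 carries one hydrogen and C3 two, in the reactant and in the product alike. In the product C5 has three neighbours: the benzene ring, N1 and C3. C3 sits between C5 and C2 as the ring's methylene carbon.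

How far a bond has come means the share that it has made of its change in Wiberg bond order between the path's two ends; energies are electronic, at B3LYP-D3(BJ)/def2-SVP, in the gas phase, counted from the minimum at the reactant end of the path. The step has a barrier of 18.5 kcal/mol and a reaction energy of -37.5 kcal/mol. At the saddle point C5-C3 measures 2.39 Å (bond order 0.33). The forming bond has come 28% of its way at the saddle point; the 104 steps of its class computed alike show a median of 26%, eight of ten between 25% and 28%: this step lies at the upper edge of that span, within a point of its end. Of these steps the half with a reaction energy of -39.9 kcal/mol or under has its saddle points at a median of 26%, the other half at 27%: within a point of each other: in this class the two halves do not part; this step is of the less downhill half. Three classes, computed alike and ordered by their median reaction energies, each with that median and, behind it, the median of how far the bonds have come at its saddle points: this step's own class, 104 steps: -39.9 kcal/mol, 26%; 96 steps of the kind a [2,3]-sigmatropic rearrangement of an allylic sulfoxide or selenoxide (the Mislow-Evans type): -10.2 kcal/mol, 45%; 307 steps of the kind a loss of carbon monoxide from a furan-2,3-dione to an alpha-oxoketene: +19.0 kcal/mol, 68%. On a next step of this step's class allow for 2 points to either side of the class's median: eight of ten or more of its steps lie within that. This step's reaction energy is better taken from ωB97M-V/def2-TZVP, which on the same geometries gives -50.1 kcal/mol. ωB97M-V/def2-TZVP also gives this step a barrier of 13.9 kcal/mol, though there it is not clearly the better level. At ωB97M-V/def2-TZVP the median reaction energy for this step's class would be about -51 kcal/mol in place of -39.9 kcal/mol. At ωB97M-V/def2-TZVP the median reaction energy for the [2,3]-sigmatropic rearrangement of an allylic sulfoxide or selenoxide would be about -1 kcal/mol in place of -10.2 kcal/mol. By experiment, the equilibrium between an allylic sulfoxide and its sulfenate usually lies on the side of the sulfoxide.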